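Next to the metal in this step stand the groups of a half-sandwich rhodium complex: `[Rh+2:2]<-1<-2<-3<-4([O:6]C(=[O:5])C(C)(C)C)(<-[n:3]5c6c(coc6ccc5-c5oc(c[cH:1]5)C)-c5ccc([S@+]([O-])C)cc5)<-[cH]5[cH]4[cH]3[cH]1[cH-]52>>[Rh+2:2]<-1<-2<-3<-4<-5(<-[O:6]=C([OH:5])C(C)(C)C)(<-[cH]6[cH-]1[cH]4[cH]2[cH]63)[c:1]1cc(C)oc1-c1[n:3]5c2c(-c3ccc(cc3)[S@@+](C)[O-])coc2cc1`

The ligands on Rh2 at the start include cyclopentadienyl and pivalate. The pivalate holds Rh2 through O6 and leaves O5 pendant. A pyridine nitrogen, N3, also sits on Rh2, and the furan ring attached beside it carries C1 and H1. The substrate is a furan-fused pyridine with a sulfoxide-bearing aryl group on its furan ring. At the start C1 is within reach of Rh2, a contact that is not drawn. In the drawing Rh2-C1 and H1-O5 form while C1-H1 breaks. What happens here is a carbon-hydrogen cleavage at rhodium in which a bound carboxylate takes the hydrogen. Opening the carboxylate chelate comes before this step and is not in the barrier. The neural network potential OrbMol v2 produced coordinates and energies.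

The forecast came from the structures, the kind of step and a remark on the starting form, with no number in view. The forecaster took the metal for a cationic half-sandwich centre whose bare ring, small and less electron-rich than a permethylated one, left it electrophilic and gave it room to hold C1. With N3 already anchoring the substrate, it judged that closing the metallacycle would cost little strain and that the start was pre-organised, with C1-H1 somewhat polarised and O5 of the singly bound pivalate nearby. It regarded the tert-butyl group as making the carboxylate a good base with little steric effect on the transfer, and it reasoned that a proton moving across a ring from a side-on substrate needed only a modest barrier. The electron-rich furan carbon and its somewhat acidic hydrogen pointed it to an early-to-central transfer assisted by the electrophilic metal. At the saddle point it pictured the bond from the metal to C1 nearly formed, C1-H1 well stretched and the proton roughly midway to O5. For the end it weighed a strong rhodium-carbon bond, the neutral acid held through O6 and the retained chelation, and it judged the step moderately downhill.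

The complex is a cation with one charge, treated without a counterion. OrbMol v2 aims to copy ωB97M-V/def2-TZVPD, and a small network taught at that level on similar steps corrected its electronic energies. Zero-point energy is left out of the electronic energies, and a hydrogen moves in this step. Numbers mean gas-phase electronic energy, measured from the starting minimum. The step has an 11.9 kcal/mol barrier and a barrier of 16.9 kcal/mol for the way back. The barrier rests on a single initial conformer. The second minimum sits 5.0 kcal/mol below the first. On the barrier the forecaster said 9.0 kcal/mol, which is 2.9 kcal/mol too low. For end minus start the guess came to -6.0 kcal/mol, 1.0 kcal/mol too low.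

The geometry follows the same atoms along the path. Rh2-C1 goes from 2.50 Å at the start to 2.18 Å at the saddle and to 2.01 Å at the end. The guess for Rh2-C1 at the transition state, 2.16 Å, was 0.02 Å too short. C1-H1 moves from 1.07 Å at the start to 1.28 Å at the transition state, and H1-O5 runs from 1.33 Å in the transition state to 0.98 Å at the end. The guess for C1-H1 at the saddle point, 1.35 Å, lay 0.07 Å too long. The angle C1-H1-O5 is 174° at the transition state. At the end the acid sits on Rh2 through O6, with its new hydroxyl on O5. The remaining contacts to the metal run as follows. At the start Rh2-N3 is 2.16 Å, at the transition state 2.20 Å, at the end 2.23 Å, and Rh2-O6 is 2.05 Å at the start, 2.08 Å in the transition state and 2.15 Å at the end. At the transition state the angle O6-Rh2-C1 comes to 94°, and at the saddle point the angle N3-Rh2-C1 is 81°, at the end 79°. The earlier and later steps of the cycle were not calculated.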